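A forecaster looking at this step could see the drawings of both ends, the bond that forms, the bonds that shift, the level of theory and the medium. It could see no energy, no distance and no bond order from the calculation.

The step as drawn is `NC(=O)[C:5](/[CH:3]=[CH:6]\[CH:4]=[CH2:2])=[O:8]>>NC(=O)[C:5]1=[CH:3][CH:6]=[CH:4][CH2:2][O:8]1`. The step drawn here, read from left to right, is a 6 pi electrocyclic ring closure.

Read the left side the way you would read any drawing on a bench notebook. C2 is a methylene end. It is joined to C4, then comes C6, then C3, then the ketone carbon C5, and the ketone oxygen O8 closes off the chain. A primary amide hangs on C5. The chain has three double bonds: C2-C4, C6-C3 and C5-O8. The middle one, C6-C3, is drawn cis, with C4 and C5 on the same side of it. One new bond appears: C2-O8 forms and joins the two ends of the chain, so a ring closes. No bond breaks. In the drawing, C2-C4, C6-C3 and C5-O8 drop to single bonds, while C4-C6 and C3-C5 rise to double bonds. The product is a six-membered ring with one oxygen in it and the amide still in place.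

From those drawings the forecaster reasoned toward a height, a distance and a shape. It reasoned that an oxygen at the end of the chain would make the new bond easier to start than a closure between two carbons. It expected the open chain to rest in an extended form at its lowest point. It reasoned that part of the climb would go into coiling the chain until C2 and O8 could reach each other. The forecaster judged that these points would give one firm figure for the barrier. It expected the forming carbon-oxygen distance to stay noticeably longer at the top of the climb than in the finished ring. It thought the amide on C5 would pull on the ketone and delay the loss of carbonyl character. It pictured a transition state at the centre of the path, between open chain and closed ring.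

Three questions then stand open: how high the climb is, how long the new bond is at the top, and how far the chain has changed there. Now for what the calculation holds. Unless something else is named, an energy here is a free energy (low modes after Grimme, 1 M) at ωB97M-V/def2-TZVP on geometries from B3LYP-D3(BJ)/def2-SVP in the gas phase, and a barrier is counted from the reactant at its lowest located minimum.

The surroundings come first. Going from the gas phase to the SMD (solvation model based on density) continuum model of acetonitrile at B3LYP-D3(BJ)/def2-SVP, in electronic energy, moves the barrier, counted from the reactant at its lowest located minimum, by 0.5 kcal/mol, which counts as about the same. Next, going from the gas phase to the SMD (solvation model based on density) continuum model of toluene at B3LYP-D3(BJ)/def2-SVP, in electronic energy, moves the barrier, counted from the reactant at its lowest located minimum, by 0.3 kcal/mol, which counts as about the same.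

Now the height of the climb itself. In the calculation, with the saddle point and the minima on both sides kept as optimised at B3LYP-D3(BJ)/def2-SVP, the barrier in free energy (low modes after Grimme, 1 M) above the reactant at its lowest located minimum in the gas phase comes to 21.8 kcal/mol at B3LYP-D3(BJ)/def2-SVP, 23.7 kcal/mol at M06-2X/def2-TZVP, 20.2 kcal/mol at PBE0-D3(BJ)/def2-TZVP, 23.6 kcal/mol at ωB97X-D/6-311+G(d,p) and 22.9 kcal/mol at ωB97M-V/def2-TZVP. The blind forecast of 23.0 kcal/mol for the barrier in free energy (low modes after Grimme, 1 M) above the reactant at its lowest located minimum at ωB97M-V/def2-TZVP//B3LYP-D3(BJ)/def2-SVP in the gas phase lies 0.1 kcal/mol over the calculated value and counts as a hit.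

Open chain and ring can also be set against each other directly, and the balance of the step comes to a reaction energy of -0.5 kcal/mol in free energy (low modes after Grimme, 1 M) between the separate, relaxed molecules of the two sides at ωB97M-V/def2-TZVP//B3LYP-D3(BJ)/def2-SVP in the gas phase. The path runs in one stage.

Next, the top of the climb. The optimised saddle point has C2-O8 at 1.97 Å at the transition state. The forecast of 2.05 Å for C2-O8 is 0.08 Å longer than the calculated value and counts as a hit. The closed ring carries C2-O8 at 1.43 Å at the product end of the path.

Bond orders are Wiberg bond orders in the IAO basis and charges are IAO charges, at B3LYP-D3(BJ)/def2-SVP. The two atoms at the ends of the new bond come next. C2 carries a charge of -0.23 e on C2 at the reactant end of the path and then a charge of -0.10 e on C2 at the transition state. O8 carries a charge of -0.42 e on O8 at the reactant end of the path and then a charge of -0.39 e on O8 at the transition state.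

How far has the chain changed at the top? The new bond reaches a bond order of 0.40 for C2-O8, and C2-O8 stands at 39% of its change in bond order. Along the chain, the bonds drawn double in the ring show a bond order of 1.43 for C4-C6 and a bond order of 1.33 for C3-C5. The bonds drawn single in the ring show a bond order of 1.41 for C2-C4, a bond order of 1.39 for C6-C3 and a bond order of 1.47 for C5-O8. The blind forecast that the transition state would be central does not hold: this is an early transition state.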